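Which bonds have to be made and broken, named by their atom labels, in `[H]/N=[C:7](\[CH:5]=[C:1](C)[CH3:2])[CH3:8]>>[CH4:8].C[C:1]([CH:5]=[C:7]=N)=[CH2:2]`? The steps of its class are taken from two public data sets and computed anew: those in which the same pattern of bonds between the same elements forms, breaks and changes in order. Here one bond forms, C8-H2, and two break, C2-H2 and C8-C7.

What do you have on the left? The reactant `[H]/N=[C:7](/[CH3:8])[CH:5]=[C:1](C)[CH3:2]` is an open-chain unsaturated imine. Start at C7: it bears the imine nitrogen, which carries one hydrogen, and the methyl carbon C8, and it is joined to C5 by a single bond. C5 bears one hydrogen and stands in a double bond to C1. And C1? It bears two methyl groups, one unlabelled and one whose carbon is C2, and H2 is one of the three hydrogens on C2. No bond to the unlabelled methyl group or to the nitrogen stands among the changes.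

Where does H2 end up? On C8: the carbon that leaves C7 takes H2 from C2, and this gives `[CH4:8]`, methane. At the saddle point the reacting atoms form a ring of six atoms: H2, C2, C1, C5, C7 and C8.

And what remains? The other product is `[CH2:2]=[C:1](C)[CH:5]=[C:7]=N`, a ketenimine, and its double bonds are what is new. C2-C1 rises to a double bond, which leaves C2 a methylene end with two hydrogens. C1-C5 drops to a single bond, and C1 keeps its unlabelled methyl group. C7-C5 rises to a double bond, and C7, its methyl group gone, bears that double bond and the one to nitrogen.

Counted from the minimum at the reactant end of the path: electronic energies, gas phase, geometries from B3LYP-D3(BJ)/def2-SVP throughout. Between M06-2X/def2-TZVP and ωB97M-V/def2-TZVP this step's barrier moves by +1.2 kcal/mol: from 86.4 kcal/mol to 87.6 kcal/mol. The 30 steps of its class computed alike show +1.0 kcal/mol in the median for that change, eight of ten between +0.4 kcal/mol and +1.8 kcal/mol: this step lies inside that span. Add the class's median to a barrier at M06-2X/def2-TZVP: in eight of ten or more of these steps the sum lay within 0.8 kcal/mol of the barrier at ωB97M-V/def2-TZVP; on a next step of the class allow for as much. For this step too the sum came within the allowance: 87.4 kcal/mol, 0.2 kcal/mol from its barrier at ωB97M-V/def2-TZVP; taken as it is, the barrier at M06-2X/def2-TZVP misses that at ωB97M-V/def2-TZVP by 1.2 kcal/mol; this step is one of the 30 steps counted.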